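Start with the groups on the reacting atoms, as you see them drawn here: `C[N-:4][N+:1]#[C:5]c1ccc([N+](=O)[O-])cc1.Br[C:2]#[CH:7]>>C[n:4]1[n:1][c:5](-c2ccc([N+](=O)[O-])cc2)[c:2](Br)[cH:7]1`. What sits on N4? A methyl group, and N4 also carries the formal negative charge. What sits on N1? Nothing beyond its two neighbours: N1 stands between N4 and C5 and carries the formal positive charge. And on C5? An aryl group, a benzene ring with a nitro group para to the point of attachment. Those three atoms make up the reacting chain of `C[N-][N+]#Cc1ccc([N+](=O)[O-])cc1`. Now turn to the other molecule, `[CH:7]#[C:2]Br`. It has two carbons joined by a triple bond: C2 bears a bromine and C7 bears a hydrogen. The step drawn here, read from left to right, is a 1,3-dipolar cycloaddition of a nitrile imine to an alkyne.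

What has to happen between the left side and the right side? Two bonds form. C5-C2 is one new bond, and N4-C7 is the other. Read the pairing off the labels, because you can do that with no computer at hand: the carbon with the aryl group meets the carbon with the bromine, and the nitrogen with the methyl group meets the carbon with the hydrogen.

Which bonds break? None is lost outright, and every pair of atoms joined on the left stays joined on the right. C5-N1 is drawn as a triple bond in the reactant and stands as a ring bond in the product, `C[n:4]1[cH:7][c:2](Br)[c:5](-c2ccc([N+](=O)[O-])cc2)[n:1]1`. C2-C7 likewise starts as a drawn triple bond and ends as a ring bond.

What do you get on the right? A five-membered ring with two adjacent nitrogens. Walk round it: N4 with its methyl group, N1 with no substituent, C5 with the aryl group, C2 with the bromine, C7 with the hydrogen, and back to N4. The bromine and the aryl group now stand on neighbouring ring atoms, and so do the methyl group and the hydrogen. The carbon-bromine bond, the methyl group and the nitro group appear unchanged on both sides. The formal charges on N4 and N1 are gone from the product as drawn.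

At B3LYP-D3(BJ)/def2-SVP in the gas phase: electronic energies, counted from the complex of the two partners; a bond's progress is the share made of its change in Wiberg bond order between the path's two ends. This step's barrier is 11.3 kcal/mol and its reaction energy -109.7 kcal/mol. At the saddle point C5-C2 measures 2.40 Å (bond order 0.20) and N4-C7 measures 2.40 Å (bond order 0.19). The 149 steps of its class, computed alike, have a median of 15% for how far the two forming bonds have come at the saddle point, and eight of ten lie between 13% and 17%; here it is 15% on the mean: this step lies inside that span. Halved at the median of their reaction energies, -107.9 kcal/mol, these steps show a median of 14% at the saddle points of the more downhill half and of 16% in the other half: 2 points apart, the more downhill half the less far along, but step by step the tie is weak (a correlation of +0.44 between reaction energy and progress; under +0.50): in this class the two halves do not part clearly; this step is of the more downhill half. The 87 classes computed alike, cut in three by their median reaction energies: in the most downhill third (-107.9 kcal/mol to -31.5 kcal/mol) the classes' saddle points lie at a median of 27%, in the middle third at 39%, in the third at the uphill end (-9.5 kcal/mol to +39.7 kcal/mol) at 51%; this step's class, at -107.9 kcal/mol, is of the first third; for related steps textbooks know this direction, the more downhill the earlier the saddle point, as the Hammond postulate. A next step of this step's class has 2 points to allow for around the class's median: eight of ten or more of its steps keep within that.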